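On seeing the two structures, the forecaster thought of a sigmatropic shift of an allyl aryl ether.

What has to happen? The reactant `[CH2:6]=[CH:2][CH2:1][O:4][c:3]1ccc[c:5](-c2ccccc2F)[cH:9]1` carries O4 on ring carbon C3, and the allyl chain C1, C2, C6 hangs on O4. The neighbouring ring carbon C9 bears a hydrogen and stands between C3 and C5, and C5 carries the fluorophenyl group. In the product `[CH2:1]=[CH:2][CH2:6][C@@H:9]1[C:3](=[O:4])C=CC=[C:5]1c1ccccc1F`, the chain sits on C9 and C3 is a ketone carbon. The bond O4-C1 breaks and the new bond C9-C6 forms. C3-O4 and C1-C2 rise to double bonds, while C2-C6, C9-C3 and C5-C9 drop to single bonds. The six atoms O4, C1, C2, C6, C9 and C3 form the ring of the transition state, a boat.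

What would the climb cost? The forecaster reasoned that a boat would lie above a chair. It argued that the twisted aryl group on C5 would stand in the way of C6 as it reached C9. It also expected a price for giving up the aromatic ring. All of these costs should add to the barrier.

How long would the two changing bonds be? The forecaster assumed that a boat would be looser than a chair and that this looseness should stretch both bonds. It expected the forming C9-C6 to be a little longer than the breaking O4-C1.

What would the transition state look like? The forecaster reasoned that the ring would be only partly disrupted and that both bonds would have intermediate lengths. It concluded that the transition state would be central.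

Now to the energies. In what follows, energies are given in electronic energy at ωB97M-V/def2-TZVP//B3LYP-D3(BJ)/def2-SVP in the gas phase, unless something else is named, and a barrier is counted from the reactant at its lowest located minimum. The two ends of the step are separated by a reaction energy of 8.2 kcal/mol in electronic energy between the separate, relaxed molecules of the two sides at ωB97M-V/def2-TZVP//B3LYP-D3(BJ)/def2-SVP in the gas phase. Between them the calculation places a 43.9 kcal/mol barrier in electronic energy above the reactant at its lowest located minimum at ωB97M-V/def2-TZVP//B3LYP-D3(BJ)/def2-SVP in the gas phase. The blind forecast of 38.5 kcal/mol for the barrier in electronic energy above the reactant at its lowest located minimum at ωB97M-V/def2-TZVP//B3LYP-D3(BJ)/def2-SVP in the gas phase came out 5.4 kcal/mol too low.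

How long is the forming bond at the saddle point? The path closes with a C9-C6 distance of 1.57 Å at the product end of the path, and the saddle point has a C9-C6 distance of 2.27 Å at the transition state. The forecast of 2.28 Å for C9-C6 came out 0.01 Å too long, which counts as a hit.

And the breaking bond? The path opens with an O4-C1 distance of 1.42 Å at the reactant end of the path, and the saddle point has an O4-C1 distance of 2.19 Å at the transition state. The forecast of 2.14 Å for O4-C1 came out 0.05 Å too short, which counts as a hit.

How far has each bond come? Here by bond order is meant the Wiberg bond order in the IAO basis, by charge the IAO charge, at B3LYP-D3(BJ)/def2-SVP. The optimised saddle point has a C9-C6 bond order of 0.34 at the transition state and an O4-C1 bond order of 0.26. Along the ring it shows a C3-O4 bond order of 1.46, a C1-C2 bond order of 1.53 and a C2-C6 bond order of 1.43. Around C9 stand a C9-C3 bond order of 1.18 and a C5-C9 bond order of 1.25.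

What happens to the charge on the oxygen? The path opens with O4 with a charge of -0.33 e at the reactant end of the path, and the saddle point has O4 with a charge of -0.46 e at the transition state. For the carbon leaving it, the path opens with C1 with a charge of -0.04 e at the reactant end of the path, and the saddle point has C1 with a charge of -0.16 e at the transition state.

Where does that leave the step as a whole? The path runs in one stage. Along the path O4-C1 changes before C9-C6. C9-C6 has made 36% of its change in bond order at the transition state, and O4-C1 has made 73% of its change in bond order. On average the two forming and breaking bonds stand at 55% of their change in bond order. As to the look of the saddle point, the blind forecast that the transition state would be central holds: the saddle point is central.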